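`C[SiH:4](C)[CH2:6]/[CH:8]=[CH:1]/c1ccc(Cl)cc1`

The one change between these two reactions is the group on C1: one structure carries a 4-chlorophenyl group there, `C[SiH:4](C)[CH2:6]/[CH:8]=[CH:1]/c1ccc(Cl)cc1`, and the other an isobutyl group, `CC(C)C/[CH:1]=[CH:8]/[CH2:6][SiH:4](C)C`. Everything else is shared: a double bond between C1 and C8, and a dimethylsilyl group on C6. Both reactions move silicon along this three-carbon chain, drawn for the 4-chlorophenyl member as `C[SiH:4](C)[CH2:6]/[CH:8]=[CH:1]/c1ccc(Cl)cc1>>C[SiH:4](C)[C@@H:1](c1ccc(Cl)cc1)[CH:8]=[CH2:6]` and for the isobutyl member as `CC(C)C/[CH:1]=[CH:8]/[CH2:6][SiH:4](C)C>>CC(C)C[C@H:1]([CH:8]=[CH2:6])[SiH:4](C)C`. Si4-C6 breaks and Si4-C1 forms, while C8-C1 drops to a single bond and C6-C8 rises to a double bond. The varied group sits directly on C1, an atom that gains a bond to silicon; C8 lies between that carbon and C6, the atom that gives silicon up.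

How high is the barrier for each group, and what does the exchange do to it? At the transition state, how long is each bond to silicon, and which of the two has come further? Where does each reaction end?

Barriers are counted from the reactant at its lowest located minimum; unless something else is named they are given in electronic energy, in the gas phase, at ωB97M-V/def2-TZVP//B3LYP-D3(BJ)/def2-SVP. The calculation finds that going from the isobutyl member to the 4-chlorophenyl member lowers the barrier in electronic energy above the reactant at its lowest located minimum at ωB97M-V/def2-TZVP//B3LYP-D3(BJ)/def2-SVP in the gas phase by 1.1 kcal/mol, from 48.9 kcal/mol to 47.8 kcal/mol.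

Next come the two transition states. Bond orders are Wiberg bond orders in the IAO basis, at B3LYP-D3(BJ)/def2-SVP. The varied group stands on C1. The bond to ask about next is Si4-C1. In the optimised geometries, Si4-C1 at the transition state of the isobutyl member, 2.36 Å, is shorter than that bond at the transition state of the 4-chlorophenyl member, 2.40 Å. The other bond to silicon is Si4-C6, the one that breaks. For this bond, Si4-C6 at the transition state of the 4-chlorophenyl member, 2.46 Å, is longer than that bond at the transition state of the isobutyl member, 2.35 Å.

Now each structure on its own. Which of its two bonds to silicon has come further? Si4-C6 is further along than Si4-C1 at the transition state of the 4-chlorophenyl member. For the other group, at the transition state of the isobutyl member, Si4-C1 is less advanced than Si4-C6.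

Across the two bonds, the share of change completed can be set side by side: the mean share of their change in bond order that the two forming and breaking bonds have made at the transition state of the isobutyl member, 52%, and that at the transition state of the 4-chlorophenyl member, 54%, are about the same. As for the place on the path, the transition state is central in both members. How evenly do the two bonds change? The synchronicity at the transition state of the isobutyl member, 0.55, is larger than that at the transition state of the 4-chlorophenyl member, 0.47.

The products are `C=C[C@H](c1ccc(Cl)cc1)[SiH](C)C` from the 4-chlorophenyl member and `C=C[C@@H](CC(C)C)[SiH](C)C` from the isobutyl member, and for these two ends the reaction energy in electronic energy between the separate, relaxed molecules of the two sides at ωB97M-V/def2-TZVP//B3LYP-D3(BJ)/def2-SVP in the gas phase for the isobutyl member, 2.6 kcal/mol, is lower than that for the 4-chlorophenyl member, 3.7 kcal/mol.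

Does the barrier go along with the Si4-C6 distance at the transition state?

In this pair the lower barrier in electronic energy above the reactant at its lowest located minimum at ωB97M-V/def2-TZVP//B3LYP-D3(BJ)/def2-SVP in the gas phase goes with the longer Si4-C6 distance at the transition state.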